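`[CH:4]#[N+:2][CH2-:9].C[C:8](C)=[CH:3]Oc1ccccc1>>C[C:8]1(C)[CH2:9][N:2]=[CH:4][C@@H:3]1Oc1ccccc1`

`[CH:4]#[N+:2][CH2-:9].CCOC(=O)[CH:3]=[C:8](C)C>>CCOC(=O)[C@H:3]1[CH:4]=[N:2][CH2:9][C:8]1(C)C`

The two reactions drawn here belong to one class: read from left to right, each is a 1,3-dipolar cycloaddition of a nitrile ylide to an alkene.

The single change between the two structures is the group on C3: the phenoxy member carries a phenoxy group there, the ethoxycarbonyl member an ethoxycarbonyl group. In the phenoxy member an oxygen atom links C3 to a phenyl ring; in the ethoxycarbonyl member the carbonyl carbon of an ethyl ester is bonded directly to C3. The nitrile ylide is the same molecule in both members: C4, bearing one hydrogen, is triply bonded to N2, which carries a formal positive charge, and N2 is joined to C9, a methylene end with a formal negative charge. Each alkene has the double bond C3-C8, with two methyl groups on C8 and one hydrogen on C3. Two bonds form, C4-C3 and C9-C8, and none is drawn as breaking; C3-C8 drops to a single bond, and C4-N2 to a double bond. The varied group sits on an atom of the new bond C4-C3. Each product is a five-membered ring of four carbons and one nitrogen, with one carbon-nitrogen double bond. Its ring atoms run C3, C4, N2, C9, C8, and C8 carries the two methyl groups.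

Which barrier is the lower is said only for gaps over 1.0 kcal/mol; the level and the medium stay the same throughout: B3LYP-D3(BJ)/def2-SVP, in the gas phase; each structure is optimised at B3LYP-D3(BJ)/def2-SVP, and the harmonic frequencies are computed on it at the same level; either member's barrier starts from the separated molecules; for the free energies every molecule counts as an ideal gas at 1 atm and 298.15 K; two freely moving molecules have become one body at the saddle point, which trades translation and rotation for vibration, and the free energy counts this trade where the electronic energy does not.

In electronic energy the barrier is 8.5 kcal/mol for the phenoxy member and 5.2 kcal/mol for the ethoxycarbonyl member: the ethoxycarbonyl member has the lower barrier, by 3.3 kcal/mol.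

The phenoxy member comes to a barrier of 22.7 kcal/mol in free energy, the ethoxycarbonyl member to one of 19.1 kcal/mol; the gap is 3.6 kcal/mol, and the lower barrier is the ethoxycarbonyl member's.

From electronic energy to free energy the phenoxy member's barrier moves by +14.2 kcal/mol and the ethoxycarbonyl member's by +13.9 kcal/mol; the gap between the two, counted as the ethoxycarbonyl member's barrier less the phenoxy member's, changes from -3.3 kcal/mol to -3.6 kcal/mol, by 0.3 kcal/mol.

Among 128 counted pairs that 130 reactions of the class form, the same change of the kind of energy moves a barrier by 13.2 kcal/mol in the median and a pair's gap by 0.3 kcal/mol, sizes without sign; eight of ten gaps move by 0.7 kcal/mol or less; 94 of the pairs have a gap that is called in electronic energy: in free energy the order is kept in 92 of these, turned round in none and too close to call in 2; this pair is among those counted.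

Where a further pair of the class comes in, the estimate of the gap in free energy is the gap in electronic energy, to within 0.7 kcal/mol in eight cases of ten; a single barrier is another matter: its median move, 13.2 kcal/mol, is at least twice the gap's, 0.3 kcal/mol; how true the harmonic treatment is lies outside these numbers.

Worked on this pair: a move of 0.3 kcal/mol, within the allowance of 0.7 kcal/mol; the order of the two holds, with the ethoxycarbonyl member the lower in electronic energy as in free energy.

How often such an estimate holds was counted on some computed cases of the class; for further cases it may hold less often.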